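What does the barrier of this alkyne step do between two kinds of calculation, and what should I allow for on a next step of its class?

Let us start with the groups at the reacting atoms in the reaction as drawn: `CCO[c:8]1nc[cH:6][n:7][n:4]1.Fc1ccccc1[C:1]#[CH:2]>>CCO[c:8]1nc[cH:6][c:1](-c2ccccc2F)[cH:2]1.[N:7]#[N:4]`. The molecule `CCO[c:8]1nc[cH:6][n:7][n:4]1` is a six-membered ring holding three nitrogen atoms. C8 carries the ethoxy group through its oxygen and has N4 and the third ring nitrogen as neighbours. C6 carries one hydrogen and has N7 and a ring carbon as neighbours. N4 and N7 are bonded to each other, so C8 and C6 stand opposite each other across the ring. In `[CH:2]#[C:1]c1ccccc1F` a triple bond joins C1 and C2. C2 is the terminal carbon with one hydrogen, and C1 carries a phenyl ring that has fluorine on the carbon next to the point of attachment.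

The step drawn here, read from left to right, is a Diels-Alder reaction of a triazine or pyridazine with an alkyne in which dinitrogen leaves in the same kinetic step. From the saddle point the path followed at this level leads down to the aromatic ring and dinitrogen and passes the bicyclic adduct's geometry without stopping at a minimum.

C8-C2 forms and C6-C1 forms, which ties the two alkyne carbons to the two opposite ring carbons, and C1-C2 drops from a triple bond to an aromatic ring bond. C8-N4 breaks and N7-C6 breaks, and N4 and N7 leave as `[N:7]#[N:4]`, their bond N4-N7 now the triple bond of dinitrogen. New in `CCO[c:8]1[cH:2][c:1](-c2ccccc2F)[cH:6]cn1` is a ring with a single nitrogen atom, holding C2 and C1 where N4 and N7 stood: C2 bears its hydrogen between C8 and C1, and C1 bears the fluorinated phenyl group between C2 and C6.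

Gas phase, electronic energies, barriers from the separated molecules; the geometries come from B3LYP-D3(BJ)/def2-SVP.

-10.2 kcal/mol: by so much this step's barrier moves from B3LYP/def2-SVP, 33.0 kcal/mol, to B3LYP-D3(BJ)/def2-SVP, 22.8 kcal/mol.

Computed alike, 296 steps of its class show a median move of -10.0 kcal/mol; between -11.9 kcal/mol and -8.5 kcal/mol fall eight of ten moves: this step lies inside that span.

With the median of the class added, the barrier at B3LYP/def2-SVP met the one at B3LYP-D3(BJ)/def2-SVP within 1.9 kcal/mol in eight of ten or more of the counted steps; the same sum and allowance serve for a next step computed alike.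

The bare distance between this step's two barriers is 10.2 kcal/mol; the sum comes to 23.0 kcal/mol with the median, 0.2 kcal/mol away: within the allowance.

This step belongs to the 296 steps counted.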